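In `ClC(Cl)(Cl)[C:1]([O:9][C@@H:8](Cc1ccccc1)[CH:7]=[CH2:5])=[NH:3]>>ClC(Cl)(Cl)[C:1](=[O:9])[NH:3][CH2:5]/[CH:7]=[CH:8]/Cc1ccccc1`, the bond that has to be made is N3-C5 and the bond that has to be broken is O9-C8. The step drawn here, read from left to right, is a [3,3]-sigmatropic rearrangement of an allylic imidate to an amide (the Overman type).

The reactant `[CH2:5]=[CH:7][C@H:8](Cc1ccccc1)[O:9][C:1](=[NH:3])C(Cl)(Cl)Cl` is an allylic imidate. Its C1 is the imidate carbon, with three partners: a trichloromethyl group, N3 through a double bond, and O9 through a single bond. N3 bears one hydrogen and is bonded to nothing else. O9 links C1 to C8, the allylic carbon. C8 is a stereocentre as drawn, and it bears one hydrogen, a benzyl group and C7. C7 bears one hydrogen and is doubly bonded to C5, and C5 is the methylene end of the vinyl group, with two hydrogens.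

Read the reacting atoms as a chain of six: N3, C1, O9, C8, C7, C5. The two atoms at its ends are the two that join, and the bond that breaks lies in the middle of the chain. On the imidate side of that bond, C1-O9 rises to a double bond and N3-C1 drops to a single bond. On the allyl side, C8-C7 rises to a double bond and C7-C5 drops to a single bond. The pattern of single and double bonds is thus shifted along both arms of the chain.

The product `[O:9]=[C:1]([NH:3][CH2:5]/[CH:7]=[CH:8]/Cc1ccccc1)C(Cl)(Cl)Cl` is an amide. In it, O9 is the carbonyl oxygen on C1, and C1 still bears the trichloromethyl group. N3 keeps its hydrogen and now links C1 to C5. C5 remains a methylene carbon with two hydrogens, now between N3 and C7. C8 keeps its benzyl group and its hydrogen, but it is no longer a stereocentre: it is now a doubly bonded carbon, and the new double bond to C7 is drawn trans.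

At the saddle point, the six reacting atoms form a ring, and that ring is a chair. At B3LYP-D3(BJ)/def2-SVP in the gas phase: electronic energies, counted from the minimum at the reactant end of the path; a bond's progress is the share made of its change in Wiberg bond order between the path's two ends. 28.4 kcal/mol is the barrier, -19.5 kcal/mol the reaction energy. The saddle point in numbers: N3-C5 2.25 Å (bond order 0.28) and O9-C8 1.99 Å (bond order 0.35). The 127 steps of its class, computed alike, have a median of 45% for how far the two forming and breaking bonds have come at the saddle point, and eight of ten lie between 41% and 47%; here it is 44% on the mean: this step lies inside that span. Up to a reaction energy of -20.0 kcal/mol, their median, these steps make up the more downhill half, with saddle points at a median of 44%; the other half at 46%: 2 points apart, the more downhill half the less far along, but step by step the tie is weak (a correlation of +0.46 between reaction energy and progress; under +0.50): in this class the two halves do not part clearly; this step is of the less downhill half. Beside two other classes computed alike, from the most downhill on, each with its median reaction energy and the median of how far the bonds have come at its saddle points: 342 steps of the kind an intramolecular Diels-Alder reaction: -36.4 kcal/mol, 35%; this step's own class, 127 steps: -20.0 kcal/mol, 45%; 120 steps of the kind a 1,3-shift of a silyl group from nitrogen to oxygen: +4.6 kcal/mol, 51%. Of every 100 steps of this step's class 0 have the bond in N3-C5's place further along at the saddle point, 94 the one in O9-C8's place, and in 6 the two are level or no call can be made; in this step O9-C8 is the further along. A next step of this step's class has 4 points to allow for around the class's median: eight of ten or more of its steps keep within that.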